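Let me start with the drawing. The starting triene is `c1ccc(O[C:4](=[CH:10]/[CH:8]=[CH2:9])/[CH:1]=[CH:11]\[CH3:2])cc1`. C4 carries the phenoxy group through its oxygen. C4 has two carbon neighbours in the chain, C1 and C10. C1 is joined to C11, and C11 to the methyl carbon C2, which holds H2. C10 is joined to C8, and C8 to the end methylene carbon C9.

H2 is the atom that moves. I see two places for it to land, and that is the fork.

Path one is the one-five hydrogen shift to E-alkene, and it sends H2 to C10. H2-C10 forms and H2-C2 breaks. C2-C11 rises to a double bond, C1-C4 rises to a double bond, C11-C1 drops to a single bond, and C4-C10 drops to a single bond. That gives `[CH2:2]=[CH:11]/[CH:1]=[C:4](\[CH2:10]C=C)Oc1ccccc1`, with C10 now a methylene between C4 and a vinyl group.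

Path two is the one-seven hydrogen shift to EZ-alkenes, and it sends H2 to C9. H2-C9 forms and H2-C2 breaks. The four order changes of path one stand here too. In addition, C10-C8 rises to a double bond and C8-C9 drops to a single bond. The product `C=C/C=C(\C=C/C)Oc1ccccc1` has the same connectivity as the reactant: C9 is the new methyl carbon and C2 the new methylene end.

What would one expect from the drawing alone? The forecaster reasoned that the short array would bend the chain sharply to bridge its two end carbons. It reasoned that the long array would let the ends curl toward each other and bring the hydrogen across nearly in line. The forecaster expected that the one-five product would give up a unit of conjugation with C4, and that some of this loss would already be felt at the transition state. The forecaster expected that the one-seven shift would keep the triene conjugated all the way through. The forecaster expected that the one-seven shift would have the lower barrier. The gap was expected to be clear, and the forecaster guessed a figure for it.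

Unless something else is named, an energy here is an electronic energy at ωB97M-V/def2-TZVP on geometries from B3LYP-D3(BJ)/def2-SVP in the gas phase, and a barrier is counted from the reactant at its lowest located minimum. The blind forecast that the one-seven hydrogen shift to EZ-alkenes path would have the lower barrier holds: the barrier in electronic energy above the reactant at its lowest located minimum at ωB97M-V/def2-TZVP//B3LYP-D3(BJ)/def2-SVP in the gas phase on the one-seven hydrogen shift to EZ-alkenes path, 25.9 kcal/mol, is lower than that on the one-five hydrogen shift to E-alkene path, 38.8 kcal/mol. On the size of the gap, the blind forecast of 8.0 kcal/mol for the gap by which the one-seven hydrogen shift to EZ-alkenes path would lie below the other, both barriers taken in electronic energy above the reactant at its lowest located minimum at ωB97M-V/def2-TZVP//B3LYP-D3(BJ)/def2-SVP in the gas phase, came out 4.9 kcal/mol too small.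

I fix the spacing of the two transition states now: the barrier in electronic energy above the reactant at its lowest located minimum at ωB97M-V/def2-TZVP//B3LYP-D3(BJ)/def2-SVP in the gas phase of the one-seven hydrogen shift to EZ-alkenes path lies 12.9 kcal/mol below that of the one-five hydrogen shift to E-alkene path. The computed verdict on the fork comes with it: the one-seven hydrogen shift to EZ-alkenes path is favoured over the one-five hydrogen shift to E-alkene path, of the paths computed.

Next I ask where each saddle point sits and what the changing bonds have done there. The bond orders are of Wiberg's kind, in the IAO basis and the charges are IAO charges, at B3LYP-D3(BJ)/def2-SVP. The transition state is central in both paths. The two paths are about the same in the mean share of their change in bond order that the two forming and breaking bonds have made, the charge on H2, the charge on C2 and the synchronicity, all at the transition state.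

What differs, then? I look at the carbon that takes up H2 on each path. The calculation has C10 with a charge of -0.25 e at the transition state of the one-five hydrogen shift to E-alkene path, and beside it C9 with a charge of -0.34 e at the transition state of the one-seven hydrogen shift to EZ-alkenes path. At the far end of the long array, H2-C2 and H2-C9 are about equally far along at the transition state of the one-seven hydrogen shift to EZ-alkenes path.

Then the products. The reaction energy in electronic energy between the separate, relaxed molecules of the two sides at ωB97M-V/def2-TZVP//B3LYP-D3(BJ)/def2-SVP in the gas phase on the one-seven hydrogen shift to EZ-alkenes path, 0.0 kcal/mol, is lower than that on the one-five hydrogen shift to E-alkene path, 1.5 kcal/mol.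

Last, the barriers once more, on the geometry method itself: the barrier in electronic energy above the reactant at its lowest located minimum at B3LYP-D3(BJ)/def2-SVP in the gas phase on the one-five hydrogen shift to E-alkene path, 37.3 kcal/mol, is higher than that on the one-seven hydrogen shift to EZ-alkenes path, 20.4 kcal/mol.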